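Notes on this fork, for later. In `CC[C:2]#[N+:3][CH2-:9]` the ethyl group sits on C2, N3 stands next to C2, and C9 on the far side of N3 is a bare methylene carbon with the formal negative charge. N3 has the formal positive charge. C2 is the substituted end of that molecule and C9 the unsubstituted end. In `CO[C:1]#[C:4]C` the triple bond C1-C4 has a methoxy group on C1 and a methyl group on C4. Each alkyne carbon carries one group, and each end of the other molecule has to find one of them.

Two bonds form on each path, and there are two ways to line the partners up. One way is `CC[C:2]#[N+:3][CH2-:9].CO[C:1]#[C:4]C>>CC[C:2]1=[N:3][CH2:9][C:4](C)=[C:1]1OC`. Here C2-C1 forms and C9-C4 forms. This path goes by the name methoxy-bearing carbon at substituted carbon: C1, the methoxy-bearing carbon, bonds to C2, the substituted carbon. Its product is `CCC1=NCC(C)=C1OC`, with the methoxy group on the ring carbon next to the one bearing ethyl. The other way is `CC[C:2]#[N+:3][CH2-:9].CO[C:1]#[C:4]C>>CC[C:2]1=[N:3][CH2:9][C:1](OC)=[C:4]1C`. Here C2-C4 forms and C9-C1 forms. This path is the methoxy-bearing carbon at unsubstituted carbon path: C1 bonds to C9. Its product is `CC[C:2]1=[N:3][CH2:9][C:1](OC)=[C:4]1C`, with the methyl group next to the ethyl-bearing carbon and the methoxy group next to the ring methylene. Either product has a five-membered ring holding one nitrogen. C1-C4, triple in the alkyne, is drawn double in both products, and so is C2-N3, triple in the other molecule.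

From the structures alone one would expect the two ends of each partner to differ in character. The forecaster reasoned that C9 would be the carbanion-like end and C2 the electrophilic end, probably mistakenly, since in a simple nitrile ylide the nucleophilic end is usually the nitrile carbon, here C2. It reasoned that the methoxy group on C1 would push electron density onto C4, leaving C4 the nucleophilic end of the triple bond and C1 the electrophilic end. The forecaster argued that matching the polarities it had assumed would pair C2 with C4 and C9 with C1, and that the other pairing would set electrophile against electrophile and nucleophile against nucleophile. The forecaster expected that the path making C9-C1 would have the lower barrier.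

Unless the sentence names something else, read every energy as electronic energy at ωB97M-V/def2-TZVP on geometries from B3LYP-D3(BJ)/def2-SVP in the gas phase and every barrier as measured from the separated molecules. On the two barriers, the blind forecast that the methoxy-bearing carbon at unsubstituted carbon path would have the lower barrier does not hold: the barrier in electronic energy above the separated molecules at ωB97M-V/def2-TZVP//B3LYP-D3(BJ)/def2-SVP in the gas phase on the methoxy-bearing carbon at unsubstituted carbon path, 9.7 kcal/mol, and that on the methoxy-bearing carbon at substituted carbon path, 9.2 kcal/mol, are about the same.

Next come the saddle points, one at a time, and the two forming bonds at each. By bond order is meant the Wiberg bond order in the IAO basis, at B3LYP-D3(BJ)/def2-SVP. On the way to `CC[C:2]1=[N:3][CH2:9][C:4](C)=[C:1]1OC`, the calculation finds that C9-C4 at the transition state of the methoxy-bearing carbon at substituted carbon path, 2.83 Å, is longer than C2-C1, 2.29 Å. C2-C1 has made 20% of its change in bond order at the transition state of the methoxy-bearing carbon at substituted carbon path, and C9-C4 has made 14% of its change in bond order.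

Now the same two questions for the other pairing, where the alkyne carbons trade partners. In the optimised structure, C2-C4 at the transition state of the methoxy-bearing carbon at unsubstituted carbon path, 2.59 Å, is longer than C9-C1, 2.40 Å. C2-C4 has made 15% of its change in bond order at the transition state of the methoxy-bearing carbon at unsubstituted carbon path, and C9-C1 has made 20% of its change in bond order.

As for position along the path, the transition state is early in both paths.

Back to the common zero and the gap between the two saddle points: the barrier in electronic energy above the separated molecules at ωB97M-V/def2-TZVP//B3LYP-D3(BJ)/def2-SVP in the gas phase of the methoxy-bearing carbon at substituted carbon path and that of the methoxy-bearing carbon at unsubstituted carbon path lie 0.5 kcal/mol apart, which counts as about the same. Side by side, the methoxy-bearing carbon at substituted carbon path and the methoxy-bearing carbon at unsubstituted carbon path lie too close to name a winner.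

The same two saddle points carry a second pair of numbers, worth keeping next to the first: the barrier in electronic energy above the separated molecules at B3LYP-D3(BJ)/def2-SVP in the gas phase on the methoxy-bearing carbon at substituted carbon path, 6.5 kcal/mol, is lower than that on the methoxy-bearing carbon at unsubstituted carbon path, 7.6 kcal/mol.

Past the saddle points lie the two ring products, and for those, the reaction energy in electronic energy between the separate, relaxed molecules of the two sides at ωB97M-V/def2-TZVP//B3LYP-D3(BJ)/def2-SVP in the gas phase on the methoxy-bearing carbon at substituted carbon path, -103.2 kcal/mol, is higher than that on the methoxy-bearing carbon at unsubstituted carbon path, -105.1 kcal/mol.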